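How does the transition state of `CC[C:6](C)=[N+:1]=[N-:7].C/[CH:3]=[CH:9]\OC(F)(F)F>>CC[C@:6]1(C)[N:1]=[N:7][C@@H:3](C)[C@H:9]1OC(F)(F)F` look, and how much energy does it take to get there?

The forecaster reasoned that the diazo carbon C6 would be the nucleophilic end of its molecule. It expected the two alkyl groups on C6 to strengthen that character.

Before following that thought further, let us pin down what we are looking at. The step drawn here, read from left to right, is a 1,3-dipolar cycloaddition of a diazo compound to an alkene. Here partner A is `CC[C:6](C)=[N+:1]=[N-:7]`, which bears N1, C6 and N7, and partner B is `C/[CH:3]=[CH:9]\OC(F)(F)F`, which bears C3 and C9. Keep the drawing in front of you and read the atoms one by one. C6 carries a methyl and an ethyl group, C3 carries a methyl group, and C9 carries the trifluoromethoxy group. Two bonds form, C6-C9 and N7-C3. The product is a ring of five atoms: C6, N1, N7, C3 and C9. In the drawing, C6-N1 drops to a single bond, and C9-C3 drops to a single bond.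

Now back to the forecaster's reasoning. The forecaster argued that the oxygen on C9 would donate into the double bond. That should make C3 the electron-rich carbon and leave C9 to accept electron density. The trifluoromethyl group on the oxygen was thought to blunt this donation. The alkene should then be only mildly polarized. The forecaster concluded that joining C6 to C9 would pair the nucleophilic carbon with the more electrophilic one. The forecaster expected C6-C9 to be the shorter of the two forming bonds. It reasoned that the groups on C6 and C9 would keep that bond from closing too far. The gap between the two bonds should therefore stay moderate.

Two questions were still open for the forecaster. The forecaster reasoned that the cis alkene and the two groups on C6 would add to the barrier. It expected little electronic help from the blunted oxygen. The forecaster pictured both forming bonds as still long at the transition state. It judged that such a structure would be central.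

Let us open the calculation now, and take the geometry to begin with. The saddle point has C6-C9 at 2.25 Å at the transition state. The forecast of 2.25 Å for C6-C9 turned out exactly right, which counts as a hit. Across the ring, the same structure has N7-C3 at 2.26 Å. The forecast of 2.40 Å for N7-C3 turned out 0.14 Å too long, which counts as a hit. For comparison, the finished ring has C6-C9 at 1.55 Å at the product end of the path and N7-C3 at 1.49 Å.

Lengths alone leave something open, so we need a second measure, and it needs a convention. Here the charges are IAO charges and the bond orders are of Wiberg's kind, in the IAO basis, at B3LYP-D3(BJ)/def2-SVP. The two new bonds appear as C6-C9 with a bond order of 0.33 at the transition state and N7-C3 with a bond order of 0.30. The bonds inherited from the two molecules appear as C6-N1 with a bond order of 1.26, C9-C3 with a bond order of 1.55 and N1-N7 with a bond order of 2.26. Charge also passes between the molecules: partner A has given up 0.12 e of charge at the transition state, and partner B has taken up 0.12 e of charge at the transition state.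

Next, put the new bonds on a common scale. C6-C9 has made 34% of its change in bond order at the transition state, and N7-C3 has made 31% of its change in bond order. At the transition state, C6-C9 and N7-C3 are about equally far along, with a synchronicity of 0.94 at the transition state. Along the path the bonds change in one stage. On average the two forming bonds stand at 33% of their change in bond order at the transition state. The blind forecast that the transition state would be central does not hold: the saddle point is early.

That leaves the energy, which needs its own convention. Please unless the sentence names something else, read every energy as electronic energy at ωB97M-V/def2-TZVP on geometries from B3LYP-D3(BJ)/def2-SVP in the gas phase and every barrier as measured from the separated molecules. Over the whole step, the calculation has a -43.7 kcal/mol reaction energy at ωB97M-V/def2-TZVP//B3LYP-D3(BJ)/def2-SVP in the gas phase, in electronic energy, between the separate, relaxed molecules of the two sides. A continuum medium is a sensible thing to try next. Going from the gas phase to the SMD (solvation model based on density) continuum model of acetonitrile at B3LYP-D3(BJ)/def2-SVP, in electronic energy, moves the barrier, counted from the separated molecules, by 0.6 kcal/mol: the two values count as about the same. The second medium gives a parallel test. Going from the gas phase to the SMD (solvation model based on density) continuum model of toluene at B3LYP-D3(BJ)/def2-SVP, in electronic energy, moves the barrier, counted from the separated molecules, by 0.7 kcal/mol: the two values count as about the same. Finally, level after level on the same structures (the saddle point and the minima on both sides, from B3LYP-D3(BJ)/def2-SVP), the barrier in electronic energy above the separated molecules in the gas phase reads 9.6 kcal/mol at B3LYP-D3(BJ)/def2-SVP, 8.5 kcal/mol at B3LYP-D3(BJ)/6-31G(d), 15.0 kcal/mol at M06-2X/def2-TZVP, 15.7 kcal/mol at ωB97X-D/def2-TZVP and 13.0 kcal/mol at ωB97M-V/def2-TZVP. The blind forecast of 17.0 kcal/mol for the barrier in electronic energy above the separated molecules at ωB97M-V/def2-TZVP//B3LYP-D3(BJ)/def2-SVP in the gas phase turned out 4.0 kcal/mol too high.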